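`C/[N:2]=[N+:1](\C)[N-:9]C(=O)CC#N.Br[C:5]#[CH:4]>>C[N:2]1[N:1](C)[N:9](C(=O)CC#N)[CH:4]=[C:5]1Br`

`C/[N:2]=[N+:1](\C)[N-:9]C(=O)C(F)F.Br[C:5]#[CH:4]>>C[N:2]1[N:1](C)[N:9](C(=O)C(F)F)[CH:4]=[C:5]1Br`

The two reactions drawn here belong to one class: read from left to right, each is a 1,3-dipolar cycloaddition of an azimine to an alkyne.

Single change between the two: the cyanomethyl member has a cyanomethyl group on the carbonyl carbon where the difluoromethyl member has a difluoromethyl group; every other atom is the same. That carbonyl carbon is bonded to N9, a reacting atom that takes a new bond. The changed group therefore sits further off, with one carbon between it and N9. Rest of the azimine: a chain N2, N1, N9, with a methyl group on N2 and another on N1, a formal plus charge on N1, a formal minus charge on N9, and N2-N1 drawn double. The partner in both members is bromoethyne, with bromine on C5, hydrogen on C4, and C5-C4 a triple bond. Bond changes are shared by both members: N2-C5 forms and N9-C4 forms, closing a ring. Nothing breaks as drawn. N2-N1 drops to a single bond, and C5-C4 ends as a double bond. Products: neutral five-membered rings of N2, N1, N9, C4 and C5, with the formal charges gone. Each has methyl groups on N2 and N1, bromine on C5, hydrogen on C4, and its acyl group on N9.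

No lower barrier is named where the two lie within 1.0 kcal/mol; no structure is optimised anew for either level: the geometries are those of B3LYP-D3(BJ)/def2-SVP; both members' barriers are counted from the separated molecules; the barriers are given in electronic energy, in the gas phase. The barriers at M06-2X/def2-TZVP are 12.0 kcal/mol for the cyanomethyl member and 13.2 kcal/mol for the difluoromethyl member; the cyanomethyl member's is the lower by 1.2 kcal/mol. The cyanomethyl member's barrier stands at 10.9 kcal/mol and the difluoromethyl member's at 11.5 kcal/mol at ωB97M-V/def2-TZVP: the two lie 0.6 kcal/mol apart, too close to call. The change from M06-2X/def2-TZVP to ωB97M-V/def2-TZVP moves the cyanomethyl member's barrier by -1.1 kcal/mol and the difluoromethyl member's by -1.7 kcal/mol; the gap, the difluoromethyl member's barrier less the cyanomethyl member's, goes from +1.2 kcal/mol to +0.6 kcal/mol: a move of 0.6 kcal/mol. Across 570 counted pairs of 377 reactions in this class, a single barrier moves by a median of 1.0 kcal/mol, the gap of a pair by a median of 0.4 kcal/mol, signs left aside; eight of ten gaps stay within 0.8 kcal/mol; the order that is called at M06-2X/def2-TZVP, in 402 pairs, stands at ωB97M-V/def2-TZVP in 358, is turned round in none and is too close to call in 44; the count takes in this pair too. Should a further pair of this class come up, what the gap is at M06-2X/def2-TZVP serves as the estimate at ωB97M-V/def2-TZVP, and eight of ten stay within 0.8 kcal/mol of that; a barrier by itself moves by 1.0 kcal/mol in the median, at least twice as far as a gap (0.4 kcal/mol); none of these numbers says how accurate either level is. With 0.6 kcal/mol, the move of this pair's gap lies within the allowance of 0.8 kcal/mol; the pair's order, called at M06-2X/def2-TZVP, comes too close to call at ωB97M-V/def2-TZVP.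

How often such an estimate holds was counted on some computed cases of the class; for further cases it may hold less often.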